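We start with the step on the board: `C[CH:1]=[N+:2]=[N-:6].C/[CH:8]=[CH:4]/C1CCC1>>C[C@@H:1]1[N:2]=[N:6][C@H:8](C)[C@H:4]1C1CCC1`. Seeing only these structures, the forecaster reasoned that both new bonds would form in one step, and it expected the cost of that step to lie in bending the dipole and pyramidalizing the alkene carbons. The step drawn here, read from left to right, is a 1,3-dipolar cycloaddition of a diazo compound to an alkene. Partner A is `C[CH:1]=[N+:2]=[N-:6]`, which bears C1, N2 and N6, and partner B is `C/[CH:8]=[CH:4]/C1CCC1`, which bears C4 and C8.

Let us read the drawing slowly. Partner A carries a methyl group on C1, and its chain runs from C1 through N2 to the terminal atom N6. Partner B has a double bond between C4 and C8, with the cyclobutyl ring on C4 and a methyl group on C8. The double bond of partner B is drawn trans. The new bonds pair C1 with C4 and N6 with C8. C1-N2 drops to a single bond, and C4-C8 drops to a single bond. The product we have drawn holds a ring of five atoms, and a double bond joins N2 to N6 inside it. The cyclobutyl ring stays untouched, and so do both methyl groups.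

What would somebody with only this drawing say about the height of the climb? The forecaster judged the alkene to be unactivated toward the nucleophilic diazo carbon. It reasoned that the two alkyl groups should push the barrier up by raising the acceptor orbital of the alkene. The forecaster thought that the methyl group on C1 would make that end more nucleophilic. The forecaster concluded that the barrier should sit somewhat above that of a simpler diazo compound on a simple alkene. And how would the two new bonds compare? The forecaster reasoned that the carbon-carbon bond would develop first and that the nitrogen-carbon bond would lag. It expected C1-C4 to be noticeably shorter than N6-C8 at the transition state. The forecaster argued that the step would be strongly exothermic, since two sigma bonds would replace two pi bonds. It concluded that the transition state should lie early.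

Now to the calculation. The path we follow has a saddle point with a single imaginary frequency of 446i cm-1, and the path has a single stage. Before any energy we fix the terms: the level is ωB97M-V/def2-TZVP//B3LYP-D3(BJ)/def2-SVP in the gas phase, the energies are given in enthalpy and a barrier is counted from the complex of the two partners, unless something else is named. How high is the climb? The calculation gives a barrier of 18.2 kcal/mol at ωB97M-V/def2-TZVP//B3LYP-D3(BJ)/def2-SVP in the gas phase, in enthalpy, above the complex of the two partners. The blind forecast of 17.5 kcal/mol for the barrier in enthalpy above the complex of the two partners at ωB97M-V/def2-TZVP//B3LYP-D3(BJ)/def2-SVP in the gas phase lies 0.7 kcal/mol under the calculated value and counts as a hit. Next on the board we write a -36.5 kcal/mol reaction energy at ωB97M-V/def2-TZVP//B3LYP-D3(BJ)/def2-SVP in the gas phase, in enthalpy, between the minima at the two ends of the path.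

What do the frontier orbitals look like? We note the HOMO of partner A at -5.7 eV at B3LYP-D3(BJ)/def2-SVP and the LUMO of partner A at -1.2 eV at B3LYP-D3(BJ)/def2-SVP. Beside them go the HOMO of partner B at -6.5 eV at B3LYP-D3(BJ)/def2-SVP and the LUMO of partner B at 0.5 eV at B3LYP-D3(BJ)/def2-SVP. Across the two partners, the gap from the HOMO of partner A to the LUMO of partner B at B3LYP-D3(BJ)/def2-SVP, 6.2 eV, is larger than the gap from the HOMO of partner B to the LUMO of partner A at B3LYP-D3(BJ)/def2-SVP, 5.3 eV.

Now the geometry of the saddle point, bond by bond. The optimised structure has C1-C4 measuring 2.25 Å at the transition state. The forecast of 2.22 Å for C1-C4 is 0.03 Å shorter than the calculated value and counts as a hit. We also find N6-C8 measuring 2.29 Å. The forecast of 2.52 Å for N6-C8 is 0.23 Å longer than the calculated value. The path ends with C1-C4 measuring 1.54 Å at the product end of the path and N6-C8 measuring 1.49 Å.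

How far have the bonds come by this point? Charges are IAO charges and bond orders are Wiberg bond orders in the IAO basis, at B3LYP-D3(BJ)/def2-SVP. The forming bonds stand at C1-C4 with a bond order of 0.33 at the transition state and N6-C8 with a bond order of 0.29. The remaining bonds of the ring carry C1-N2 with a bond order of 1.28, C4-C8 with a bond order of 1.56 and N2-N6 with a bond order of 2.26. Charge moves between the partners as well: partner A has given up 0.06 e of charge at the transition state, and partner B has taken up 0.06 e of charge at the transition state. At the diazo carbon we compare C1 with a charge of -0.24 e at the reactant end of the path with C1 with a charge of -0.12 e at the transition state. C1-C4 makes up 59% of the stretching of the two forming bonds in the imaginary mode, and N6-C8 makes up 41% of the stretching of the two forming bonds in the imaginary mode. C1-C4 has made 34% of its change in bond order at the transition state, and N6-C8 has made 29% of its change in bond order. C1-C4 and N6-C8 are about equally far along at the transition state. On average the two forming bonds stand at 32% of their change in bond order at the transition state. The blind forecast that the transition state would be early holds: the saddle point is early.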